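`Fc1cc(F)cc(-c2cc[c:2]3c(c2)[c:8]([C:1](=[O:7])[O-:4])[n:3][o:6]3)c1`

The anion has two fused rings, a benzene ring and a five-membered ring holding nitrogen and oxygen side by side, and the benzene ring also carries a difluorophenyl group. The carboxylate group, with its carbon C1, stands on C8. Next to C8 lies N3, which is bonded to O6, and O6 is attached to the benzene ring at C2. The whole change, with the reacting atoms labelled, is `Fc1cc(F)cc(-c2cc[c:2]3c(c2)[c:8]([C:1](=[O:7])[O-:4])[n:3][o:6]3)c1>>[O:7]=[C:1]=[O:4].Fc1cc(F)cc(-c2cc[c:2]([O-:6])c([C:8]#[N:3])c2)c1`.

The step drawn here, read from left to right, is a Kemp decarboxylation, in which a 1,2-benzisoxazole-3-carboxylate loses carbon dioxide as the N-O bond breaks, drawn as one step.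

As drawn, two bonds break, C1-C8 and N3-O6, and none forms. C1 leaves with O4 and O7 as carbon dioxide, C8 and N3 end as the cyano group, and the negative charge of the carboxylate group is drawn on O6 in the product. Two breaking bonds leave questions open. How far has each come at the saddle point, which of them changes first, and how much charge has reached O6 by then?

Charges are IAO charges and bond orders are Wiberg bond orders in the IAO basis, at B3LYP-D3(BJ)/ma-def2-SVP (with p functions on hydrogen). The saddle point has a single imaginary frequency of 402i cm-1. Its geometry shows lengths of 1.80 Å for C1-C8 and 2.11 Å for N3-O6 at the transition state. The anion starts with C1-C8 measuring 1.53 Å at the reactant end of the path and N3-O6 measuring 1.41 Å.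

Turning from distances to bond orders, the bond order of C1-C8 at the transition state, 0.51, is larger than that of N3-O6, 0.36. C1-C8 has made 44% of its change in bond order at the transition state, and N3-O6 has made 66% of its change in bond order. At the transition state, C1-C8 is less advanced than N3-O6, and along the path N3-O6 changes before C1-C8. The link between the two breaking bonds ends as the cyano group, and the saddle point has C8-N3 with a bond order of 2.14 at the transition state. The path runs in one stage.

Where does this transition state lie between the two ends? This is a central transition state, and on average the two breaking bonds stand at 55% of their change in bond order at the transition state.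

For the oxygen that ends as the anionic centre of the product, the calculation has O6 with a charge of -0.21 e at the reactant end of the path and O6 with a charge of -0.51 e at the transition state.

How high is the barrier, and where does the step end? Unless something else is named, barriers are counted from the minimum at the reactant end of the path and given in electronic energy, in a conductor-like polarizable continuum model of acetonitrile, at ωB97M-V/def2-TZVP//B3LYP-D3(BJ)/ma-def2-SVP (with p functions on hydrogen); the geometries were optimised in that medium too. Reaching the saddle point takes a barrier of 27.7 kcal/mol in electronic energy above the minimum at the reactant end of the path at ωB97M-V/def2-TZVP//B3LYP-D3(BJ)/ma-def2-SVP (with p functions on hydrogen) in a conductor-like polarizable continuum model of acetonitrile. The step closes with a -27.0 kcal/mol reaction energy in electronic energy between the minima at the two ends of the path at ωB97M-V/def2-TZVP//B3LYP-D3(BJ)/ma-def2-SVP (with p functions on hydrogen) in a conductor-like polarizable continuum model of acetonitrile.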